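Ethyl member: `CC[C:3]#[N+:5][CH2-:6].CS[C:2]#[CH:9]>>CC[C:3]1=[N:5][CH2:6][CH:9]=[C:2]1SC`

Phenyl member: `c1ccc([C:3]#[N+:5][CH2-:6])cc1.CS[C:2]#[CH:9]>>CS[C:2]1=[CH:9][CH2:6][N:5]=[C:3]1c1ccccc1`

One class holds both reactions shown: taken from left to right as drawn, either one is a 1,3-dipolar cycloaddition of a nitrile ylide to an alkyne.

One swap separates the two structures: the ethyl member has an ethyl group on C3 where the phenyl member has a phenyl group. The left-hand side of both reactions holds a nitrile ylide and an alkyne. In the ylide, N5 has a positive formal charge and C6, a methylene end, a negative one, and N5 is triple-bonded to the group-bearing carbon. In the alkyne, C2 and C9 share the triple bond; C2 carries the methylthio group and C9 a hydrogen. The right-hand side is one neutral five-membered ring, running C3, N5, C6, C9, C2. New on this side are C3-C2 and C6-C9, the two bonds that link the molecules. No pair of atoms is separated: what is gone is one bond from each triple bond. C2-C9 is a double bond on the right, and N5 is double-bonded to the group-bearing carbon. The formal charges on N5 and C6 are gone too. The changed group sits directly on C3 on both sides, and C3 is an atom whose bonds change. In the ethyl member a methylene carbon of the group is bonded to C3, in the phenyl member a ring carbon. On the right, C3 is a ring atom next to N5 and C2, with the group outside the ring.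

Gas phase and electronic energy are common to the four reaction energies; the structures of reactants and products were optimised once, at B3LYP-D3(BJ)/def2-SVP, and both levels use them; both reaction energies are defined alike: the difference between the separate, relaxed molecules of the two sides, with the left-hand side subtracted; two reaction energies within 1.0 kcal/mol of each other are too close to call; otherwise the more negative one is named as the lower.

At M06-2X/def2-TZVP, -94.8 kcal/mol is computed as the reaction energy of the ethyl member, -91.9 kcal/mol as that of the phenyl member, so that the ethyl member lies 2.9 kcal/mol lower.

For the reaction energy at ωB97M-V/def2-TZVP the calculation returns -99.2 kcal/mol for the ethyl member and -96.5 kcal/mol for the phenyl member; the difference comes to 2.7 kcal/mol, and the lower value belongs to the ethyl member.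

Run the phenyl member's reaction forwards and the ethyl member's backwards, on paper: the energy of that exchange is the phenyl member's reaction energy less the ethyl member's.

From M06-2X/def2-TZVP to ωB97M-V/def2-TZVP, -4.4 kcal/mol is the shift of the ethyl member's reaction energy and -4.6 kcal/mol that of the phenyl member's; the difference between the two changes by 0.2 kcal/mol, from +2.9 kcal/mol to +2.7 kcal/mol.

Within the class (330 counted pairs from 305 reactions), one reaction energy shifts by 4.7 kcal/mol and a pair's difference by 0.2 kcal/mol (median sizes); in eight pairs out of ten the difference changes by 0.5 kcal/mol at most; of 187 pairs with a lower member at M06-2X/def2-TZVP, that member is still the lower at ωB97M-V/def2-TZVP in 174, the other one in none, and the call is too close in 13; this pair was itself counted for the class.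

If a further pair from the class is to be judged, take the difference at ωB97M-V/def2-TZVP to be its value at M06-2X/def2-TZVP: within 0.5 kcal/mol of that value eight times out of ten; of the 187 ranked pairs the ranking survives in 174; one reaction energy alone shifts by 4.7 kcal/mol in the median, at least double the 0.2 kcal/mol of a difference; the 0.5 kcal/mol reflects how the differences scatter, not how accurate either level is.

This pair: a change of 0.2 kcal/mol in the difference, within the 0.5 kcal/mol that covers eight pairs in ten; and the ethyl member keeps the lower reaction energy from M06-2X/def2-TZVP to ωB97M-V/def2-TZVP.

How often such an estimate holds was counted on some computed cases of the class; for further cases it may hold less often.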